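`[H]/N=C(N)/[C:3](=[N:8]/[H])[CH:2](N)[OH:4]`

Four atoms, C2, C3, O4 and N8, form the ring in which the bonds change at the saddle point. The reactant `[H]/N=C(N)/[C:3](=[N:8]/[H])[CH:2](N)[OH:4]` carries a hydroxyl group and an amino group on C2. Its neighbour C3 is doubly bonded to the imine nitrogen N8 and also bears the amidine group. In the product `[H]/N=C(\N)[C:3]1([OH:4])[NH:8][CH:2]1N` the hydroxyl group stands on C3, and C2, C3 and N8 are joined in a three-membered ring. Reading one structure against the other gives the list of changes. C2-O4 breaks. C3-O4 forms. C2-N8 forms, which closes the three-membered ring of the product. C3-N8 drops to a single bond. The whole step is `[H]/N=C(N)/[C:3](=[N:8]/[H])[CH:2](N)[OH:4]>>[H]/N=C(\N)[C:3]1([OH:4])[NH:8][CH:2]1N`.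

How high is the barrier of this hydroxyl shift with ring closure, and how much does the number move when the same structures are evaluated at other levels? For what comes next, energies are given in electronic energy at B3LYP-D3(BJ)/def2-SVP in the gas phase, unless something else is named, and a barrier is counted from the minimum at the reactant end of the path. The saddle point and both minima were optimised at that level, and every other level is a single point on those structures. The calculation gives a 50.2 kcal/mol barrier in electronic energy above the minimum at the reactant end of the path at B3LYP-D3(BJ)/def2-SVP in the gas phase. The same level with the dispersion term left out gives a 50.5 kcal/mol barrier in electronic energy above the minimum at the reactant end of the path at B3LYP/def2-SVP//B3LYP-D3(BJ)/def2-SVP in the gas phase. The next level in the series yields a 54.2 kcal/mol barrier in electronic energy above the minimum at the reactant end of the path at M06-2X/def2-TZVP//B3LYP-D3(BJ)/def2-SVP in the gas phase. The final level of the series yields a 51.7 kcal/mol barrier in electronic energy above the minimum at the reactant end of the path at ωB97M-V/def2-TZVP//B3LYP-D3(BJ)/def2-SVP in the gas phase.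

What does each level give for the energy between the two minima? The calculation gives a 16.7 kcal/mol reaction energy in electronic energy between the minima at the two ends of the path at B3LYP-D3(BJ)/def2-SVP in the gas phase. Leaving out the dispersion term gives a 16.2 kcal/mol reaction energy in electronic energy between the minima at the two ends of the path at B3LYP/def2-SVP//B3LYP-D3(BJ)/def2-SVP in the gas phase. Then comes a 13.3 kcal/mol reaction energy in electronic energy between the minima at the two ends of the path at M06-2X/def2-TZVP//B3LYP-D3(BJ)/def2-SVP in the gas phase. The series closes with a 15.2 kcal/mol reaction energy in electronic energy between the minima at the two ends of the path at ωB97M-V/def2-TZVP//B3LYP-D3(BJ)/def2-SVP in the gas phase.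

The shifts of the barrier are taken against the level of the optimisation, in the same order. According to the calculation, at B3LYP-D3(BJ)/def2-SVP, in electronic energy, the D3(BJ) dispersion term moves the barrier, counted from the minimum at the reactant end of the path, by 0.3 kcal/mol, which counts as about the same. For the next level, in electronic energy in the gas phase, the change from B3LYP-D3(BJ)/def2-SVP to M06-2X/def2-TZVP//B3LYP-D3(BJ)/def2-SVP raises the barrier, counted from the minimum at the reactant end of the path, by 3.9 kcal/mol. For the final level, in electronic energy in the gas phase, the change from B3LYP-D3(BJ)/def2-SVP to ωB97M-V/def2-TZVP//B3LYP-D3(BJ)/def2-SVP raises the barrier, counted from the minimum at the reactant end of the path, by 1.5 kcal/mol.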